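Question: what does "the barrier" of the boat-shaped rearrangement of `[CH2:5]=[CH:8][CH2:11][O:2][c:4]1cc[c:7](-c2cccnc2)[cH:10][cH:1]1` to `C=CC[C@@H]1C=C(c2cccnc2)C=CC1=O` amount to, and on what does the quoted value depend?

Read the structures as drawn. O2 links the ring carbon C4 to the allyl chain made of C11, C8 and C5. C1 is the ring carbon next to C4 and bears a hydrogen. C7 stands opposite C4 in the ring and bears the pyridyl group. In the step C1-C5 forms and O2-C11 breaks. C4-O2 rises to a double bond, and so does C11-C8, while C8-C5 drops to a single bond. Six of the labelled atoms make up the ring at the transition state, which has the boat shape.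

The forecaster reasoned that giving up the ring's cyclic conjugation would be the main cost of the climb. It expected the boat to suffer from eclipsing and poorer overlap, so that its barrier should lie somewhat above that of a chair. The pyridyl group on C7 was expected to matter hardly at all. For the reaction energy the forecaster argued that the new carbonyl and the new carbon-carbon bond should roughly repay what the ring gives up, so that the dienone would lie slightly above the ether.

Now the convention: unless something else is named, an energy here is an electronic energy at ωB97M-V/def2-TZVP on geometries from B3LYP-D3(BJ)/def2-SVP in the gas phase, and a barrier is counted from the reactant at its lowest located minimum. For this saddle point the calculation gives a barrier of 45.5 kcal/mol in electronic energy above the reactant at its lowest located minimum at ωB97M-V/def2-TZVP//B3LYP-D3(BJ)/def2-SVP in the gas phase. The blind forecast of 35.0 kcal/mol for the barrier in electronic energy above the reactant at its lowest located minimum at ωB97M-V/def2-TZVP//B3LYP-D3(BJ)/def2-SVP in the gas phase came out 10.5 kcal/mol too low. The product side comes out with a reaction energy of 9.8 kcal/mol in electronic energy between the separate, relaxed molecules of the two sides at ωB97M-V/def2-TZVP//B3LYP-D3(BJ)/def2-SVP in the gas phase. On that energy, the blind forecast of 4.0 kcal/mol for the reaction energy in electronic energy between the separate, relaxed molecules of the two sides at ωB97M-V/def2-TZVP//B3LYP-D3(BJ)/def2-SVP in the gas phase came out 5.8 kcal/mol too low.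

The starting point of the count comes next. Taken from the other starting point, the same saddle point has a barrier of 44.9 kcal/mol in electronic energy above the minimum at the reactant end of the path at ωB97M-V/def2-TZVP//B3LYP-D3(BJ)/def2-SVP in the gas phase.

Then the level of theory: with the saddle point and the minima on both sides kept as optimised at B3LYP-D3(BJ)/def2-SVP, the barrier in electronic energy above the reactant at its lowest located minimum in the gas phase comes to 38.2 kcal/mol at B3LYP-D3(BJ)/def2-SVP, 39.7 kcal/mol at B3LYP/6-31G(d), 43.5 kcal/mol at ωB97X-D/6-311+G(d,p) and 45.5 kcal/mol at ωB97M-V/def2-TZVP. Against the geometry's own level, going from B3LYP-D3(BJ)/def2-SVP to B3LYP/6-31G(d)//B3LYP-D3(BJ)/def2-SVP, in electronic energy in the gas phase, raises the barrier, counted from the reactant at its lowest located minimum, by 1.5 kcal/mol. Likewise, going from B3LYP-D3(BJ)/def2-SVP to ωB97X-D/6-311+G(d,p)//B3LYP-D3(BJ)/def2-SVP, in electronic energy in the gas phase, raises the barrier, counted from the reactant at its lowest located minimum, by 5.2 kcal/mol.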